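Consider the rearrangement `C[CH2:1][C:6](=O)/[C:4](N)=[C:8](/N)O>>C[CH2:1][C@:8](N)(O)[C:4](N)=[C:6]=O`. Unless something else is named, an energy here is an electronic energy at B3LYP-D3/TZVP in the gas phase, and a barrier is counted from the reactant as the data set optimised it on its own. The energies are the RGD1 data set's own, at B3LYP-D3/TZVP; the set assigned the saddle point to this reaction with a trained classifier and reports no path followed from it at a DFT level; bond orders and charges are ours, at B3LYP-D3(BJ)/def2-SVP on the data set's geometries. How high is the barrier, and what kind of transition state is this, judged by how much of the bond change is done at the saddle point?

What do the drawn structures show? In the reactant, the methylene carbon C1 of the ethyl group is bonded to the carbonyl carbon C6. C6 is bonded to C4, which bears an amino group and is doubly bonded to C8. C8 carries an amino group and a hydroxyl group. In the product, C1 sits on C8, which now has four single bonds, and C6 has only two neighbours, its oxygen and C4.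

Which bonds change, then? C1-C6 breaks and C1-C8 forms, so the ethyl group changes its partner from one neighbour of C4 to the other. C6-C4 rises to a double bond, and C8-C4 drops to a single bond. Product and reactant are each a single molecule.

What is the shape of the transition state? The reacting atoms C1, C6, C4 and C8 form a ring of four atoms, with C1 held between C6 and C8. How long are the two contacts of C1 there? The calculation gives lengths of 2.21 Å for C1-C8 and 2.06 Å for C1-C6 at the transition state.

How much of each change is done at the saddle point? A word on the measures is needed here: charges are IAO charges and bond orders are Wiberg bond orders in the IAO basis, at B3LYP-D3(BJ)/def2-SVP on the data set's geometries. By that measure C1-C8 has made 36% of its change in bond order at the transition state, and C1-C6 has made 60% of its change in bond order. For the pair, the two forming and breaking bonds have made 48% of their change in bond order on average. What of the two bonds of the backbone? The calculation gives C6-C4 with a bond order of 1.50 and C8-C4 with a bond order of 1.00.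

What does this make of the position of the saddle point? On that count, this is a central transition state.

How high is the climb? The calculation gives a barrier of 88.0 kcal/mol in electronic energy at B3LYP-D3/TZVP in the gas phase (above the reactant as the data set optimised it on its own).

How do the two sides stand to each other in energy? The calculation gives a reaction energy of 36.4 kcal/mol in electronic energy at B3LYP-D3/TZVP in the gas phase (between the molecules of the two sides, each as the data set optimised it on its own).

And the way back? For the back reaction the calculation gives a 51.5 kcal/mol reverse barrier in electronic energy at B3LYP-D3/TZVP in the gas phase (above the product as the data set optimised it on its own).

In short: a barrier of 88.0 kcal/mol in electronic energy at B3LYP-D3/TZVP in the gas phase (above the reactant as the data set optimised it on its own); a central transition state.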